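A: The forecaster saw the drawn structures, the bonds that change, the level, the medium and what was asked. It saw no number of the calculation. The step as drawn is `CC(C)(C)[c:2]1[n:9][n:5](C2CC2)[c:7](=O)[o:3]1>>CC(C)(C)[C:2]#[N+:9][N-:5]C1CC1.O=[C:7]=[O:3]`.

B: Read the drawing for me, atom by atom.

A: The reactant is a five-membered ring. Around it run C2, N9, N5, C7 and O3, with a tert-butyl group on C2, a cyclopropyl group on N5 and a carbonyl oxygen on C7. C2-O3 and N5-C7 break, and no new bond forms between separate atoms. On the right of the arrow, C2 and N9 are joined by a triple bond, N9 carries a plus charge and N5 a minus charge. C7-O3 rises to a double bond.

B: Which step is this, then?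

A: The step drawn here, read from left to right, is a loss of carbon dioxide from a 1,3,4-oxadiazol-2(3H)-one to a nitrile imine.

B: What would someone with only the drawing make of the energy?

A: The forecaster reasoned that the nitrile imine is a high-energy dipole, so the step should be uphill and should carry a barrier to match.

B: Does it treat the two breaking bonds alike?

A: It does not. The forecaster argued that N5-C7 has amide character and is the stronger bond. It reasoned that C2-O3 is an ester-like bond and that the lone pair on N9 should assist its cleavage.

B: What would that do to the lengths at the saddle point?

A: C2-O3 should stretch further than N5-C7, and the forecaster guessed a separate length for each.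

B: And the overall look of the transition state?

A: The forecaster judged that an uphill step needs both bonds well stretched before carbon dioxide can form its second double bond. The transition state should lie midway along the path, and so should be central.

B: Good. Now the calculation. How high does the step go?

A: Unless something else is named, an energy here is a free energy (low modes after Grimme, 1 M) at ωB97M-V/def2-TZVP on geometries from B3LYP-D3(BJ)/def2-SVP in the gas phase and a barrier is counted from the reactant at its lowest located minimum. Level after level on the same structures (the saddle point and the minima on both sides, from B3LYP-D3(BJ)/def2-SVP), the barrier in free energy (low modes after Grimme, 1 M) above the reactant at its lowest located minimum in the gas phase reads 49.6 kcal/mol at B3LYP-D3(BJ)/def2-SVP, 53.4 kcal/mol at M06-2X/6-311+G(d,p), 57.9 kcal/mol at M06-2X/6-31G(d), 56.7 kcal/mol at ωB97X-D/def2-SVP and 55.4 kcal/mol at ωB97M-V/def2-TZVP. The blind forecast of 33.0 kcal/mol for the barrier in free energy (low modes after Grimme, 1 M) above the reactant at its lowest located minimum at ωB97M-V/def2-TZVP//B3LYP-D3(BJ)/def2-SVP in the gas phase proved 22.4 kcal/mol too low.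

B: And the two sides of the arrow, set against each other?

A: The calculation also yields a reaction energy of 38.9 kcal/mol in free energy (low modes after Grimme, 1 M) between the separate, relaxed molecules of the two sides at ωB97M-V/def2-TZVP//B3LYP-D3(BJ)/def2-SVP in the gas phase.

B: Next the breaking bonds, one at a time. Where does C2-O3 stand at the saddle point?

A: The optimised structures have C2-O3 measuring 1.36 Å at the reactant end of the path and C2-O3 measuring 2.53 Å at the transition state. The forecast of 1.92 Å for C2-O3 proved 0.61 Å too short.

B: Then N5-C7?

A: Along the same path one meets N5-C7 measuring 1.37 Å at the reactant end of the path and N5-C7 measuring 1.69 Å at the transition state. The forecast of 1.78 Å for N5-C7 proved 0.09 Å too long, which counts as a hit.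

B: Lengths are one measure. What about the electrons?

A: Charges are IAO charges and bond orders are Wiberg bond orders in the IAO basis, at B3LYP-D3(BJ)/def2-SVP. The saddle point has a bond order of 0.09 for C2-O3 at the transition state and a bond order of 0.58 for N5-C7.

B: And the bonds that stay inside the fragments?

A: The same structure carries a bond order of 2.25 for C2-N9, a bond order of 1.60 for C7-O3 and a bond order of 1.28 for N9-N5. On the oxygen that leaves with C7, the calculation has O3 with a charge of -0.31 e at the reactant end of the path and O3 with a charge of -0.53 e at the transition state.

B: How far has each breaking bond come along its way?

A: C2-O3 has made 92% of its change in bond order, and N5-C7 has made 50% of its change in bond order. The two breaking bonds have made 71% of their change in bond order on average. The blind forecast that the transition state would be central does not hold: the saddle point is late.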